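The bonds to make and break can be read off `COc1cccc(/[N:5]=[CH:6]/[O:4][c:2]2ccccc2)c1>>COc1cccc([N:5]([CH:6]=[O:4])[c:2]2ccccc2)c1`: C2-N5 forms and C2-O4 breaks. As drawn, from left to right, this step is a Chapman rearrangement.

I start with the starting material, `COc1cccc(/[N:5]=[CH:6]/[O:4][c:2]2ccccc2)c1`, which I read as an aryl formimidate. Its central carbon, C6, carries one hydrogen and is bonded to two heteroatoms: a double bond runs to N5 and a single bond to O4. O4 goes on to C2, a ring carbon of a plain phenyl group. N5 goes on to a second benzene ring, and that ring carries a methoxy group meta to the nitrogen, with one ring carbon between the carbon bonded to N5 and the carbon bonded to the methoxy oxygen. Both rings of the starting material are six-membered.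

The product, `COc1cccc([N:5]([CH:6]=[O:4])[c:2]2ccccc2)c1`, is a formamide with two different aryl groups on one nitrogen. N5 now holds three carbons: C2 of the phenyl ring, the ring carbon of the methoxy-bearing ring, and the formyl carbon C6.

Now the bookkeeping at the reacting atoms. O4, C6 and N5 form a three-atom chain, and the phenyl group starts on one end of that chain and finishes on the other, attached through the same ring carbon, C2. That travelling ring has no substituent at all, so the two ring carbons next to C2 carry only hydrogen. Two further bonds change in the same step, both at C6. O4-C6 rises to a double bond, which makes O4 a carbonyl oxygen. C6-N5 drops to a single bond. Counted as drawn, the carbon-nitrogen double bond of the starting material is traded for the carbon-oxygen double bond of the product, and C6 stays bonded to both heteroatoms. The receiving atom, N5, bears the methoxy-substituted ring on both sides of the arrow. The methoxy group and the hydrogen on C6 appear unchanged in the product.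

At B3LYP-D3(BJ)/def2-SVP in the gas phase: electronic energies, counted from the minimum at the reactant end of the path; a bond's progress is the share made of its change in Wiberg bond order between the path's two ends. The barrier comes to 43.9 kcal/mol, the reaction energy to -18.2 kcal/mol. At the saddle point C2-N5 measures 1.90 Å (bond order 0.47) and C2-O4 measures 1.78 Å (bond order 0.52). 47%: so far, on the mean, the two forming and breaking bonds have come at the saddle point; over 111 steps of the class, computed alike, the median is 46%, and the middle eight tenths run from 45% to 47%: this step lies at the upper edge of that span, within a point of its end. Of these steps the half with a reaction energy of -18.7 kcal/mol or under has its saddle points at a median of 46%, the other half at 46%: within a point of each other: in this class the two halves do not part; this step is of the less downhill half. Its class beside two others computed alike, in the order of their median reaction energies; each gives that median and the median of how far the bonds have come at the saddle points: a reduction of a carbonyl group by a borane (hydride from boron to carbon), 133 steps: -41.1 kcal/mol, 31%; this step's class, 111 steps: -18.7 kcal/mol, 46%; an uncatalysed transfer of two hydrogens from an alcohol to a carbonyl group, 40 steps: +5.8 kcal/mol, 51%. A next step of this step's class has one point to allow for around the class's median: eight of ten or more of its steps keep within that.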